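Bonds to make and break, straight off the drawing: `COc1nc[c:6]([N:9]=[N+:3]=[N-:8])[n:2][cH:4]1>>COc1nc[c:6]2[n:2]([cH:4]1)[n:8][n:3][n:9]2`. As drawn, from left to right, this step is an azide-tetrazole ring closure. N2-N8 is the one new bond on the product side, and the drawing has no bond that breaks. Left side, `COc1[cH:4][n:2][c:6]([N:9]=[N+:3]=[N-:8])cn1`: a pyrazine ring, its two ring nitrogens para to each other, with a methoxy group on one carbon and the azide chain on C6. That chain runs from C6 through N9 and N3 to N8, with the formal plus charge on N3 and the formal minus charge on the terminal N8. N2 is the ring nitrogen next to C6, and its two neighbours are C6 and C4. C4 carries one hydrogen and stands next to the methoxy-bearing carbon. Right side, `COc1[cH:4][n:2]2[n:8][n:3][n:9][c:6]2cn1`: a fused bicycle with no formal charges. Its five-membered ring holds C6, N2, N8, N3 and N9, and it shares C6 and N2 with the six-membered ring. N2 now has three neighbours: C6, C4 and N8. C6-N9, a single bond on the left, gains double-bond character in the new ring. Each reaction energy is taken between the reactant and the product, each at its lowest located minimum; the energies are electronic, in the gas phase; the geometries come from B3LYP-D3(BJ)/def2-SVP and stay the same at both levels. From B3LYP/def2-SVP to B3LYP-D3(BJ)/def2-SVP this step's reaction energy goes from 6.0 kcal/mol to 5.2 kcal/mol: a shift of -0.8 kcal/mol. Within the class, over 401 counted steps, the median shift is -0.8 kcal/mol, with eight of ten between -1.2 kcal/mol and -0.3 kcal/mol; among those counted, this step lies inside that span. As to a further step of the class, take 0.8 kcal/mol off its reaction energy at B3LYP/def2-SVP to estimate the one at B3LYP-D3(BJ)/def2-SVP, with a margin of 0.5 kcal/mol, as far as that span reaches from the median; such a margin covers the move from one level to the other and says nothing of the error left at the second. Worked on this step, 6.0 kcal/mol less 0.8 kcal/mol makes 5.2 kcal/mol: the value at B3LYP-D3(BJ)/def2-SVP, to the tenth.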